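`C[N+:8](=[CH2:4])[CH2-:6].N#CC[C:1]#[CH:3]`

Five atoms make the ring in which the bonds change: C4, N8, C6, C1 and C3. I write the step down so that I can read it atom by atom: `C[N+:8](=[CH2:4])[CH2-:6].N#CC[C:1]#[CH:3]>>C[N:8]1[CH2:4][CH:3]=[C:1](CC#N)[CH2:6]1`

The step drawn here, read from left to right, is a 1,3-dipolar cycloaddition of an azomethine ylide to an alkyne.

I start on the left. In `C[N+:8](=[CH2:4])[CH2-:6]`, N8 carries a methyl group, a double bond to C4 and a single bond to C6. N8 bears the formal positive charge. C6 bears the formal negative charge. So C4 and C6 are the two carbon ends of this molecule, with N8 between them.

Now the other molecule. In `N#CC[C:1]#[CH:3]`, C1 and C3 share the triple bond. C3 carries a hydrogen. C1 carries a methylene unit, and that unit carries the cyano group.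

Now the right side. `C[N:8]1[CH2:4][CH:3]=[C:1](CC#N)[CH2:6]1` holds a ring of five atoms. N8 keeps its methyl group and has no formal charge there, and neither does C6. The cyano group is drawn alike on both sides.

I count what the drawing demands. Two bonds form: C4-C3 and C6-C1. C4-N8 drops to a single bond. C3-C1 is triple on the left and double on the right, and it stays in the ring as its one double bond. I commit to this reading and move on to the calculation.

I need my terms fixed. Energies are given in electronic energy at B3LYP-D3(BJ)/def2-SVP in the gas phase and a barrier is counted from the complex of the two partners, unless something else is named. For the bonds I need one more convention: the bond orders are of Wiberg's kind, in the IAO basis. The path runs in one stage.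

How high is the barrier? The calculation finds a barrier that comes to 2.0 kcal/mol above the complex of the two partners, in electronic energy at B3LYP-D3(BJ)/def2-SVP in the gas phase. Beside it I set a barrier that comes to 2.9 kcal/mol above the complex of the two partners, in electronic energy at ωB97M-V/def2-TZVP//B3LYP-D3(BJ)/def2-SVP in the gas phase.

Where does the transition state lie? The transition state is reached at 20% of the stretch of the path in which the bonds change. The two forming bonds have made 15% of their change in bond order at the transition state, on average: by that measure (under 40% early, over 60% late) it is early; where it lies on the way, in per cent of the stretch, is another measure.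

I turn to the atoms now, to C3 facing C4 and C1 facing C6. 25% of the way along the stretch of the path in which the bonds change, the electronic energy at B3LYP-D3(BJ)/def2-SVP in the gas phase lies 1.8 kcal/mol above the complex of the two partners; C4-C3 measures 2.50 Å (bond order 0.23), C6-C1 measures 2.48 Å (0.22).

I stay with the same two pairs of atoms, C4-C3 and C6-C1, and go on along the path. 99% of the way along that stretch, the energy lies at -69.6 kcal/mol; C4-C3 measures 1.61 Å (bond order 0.97), C6-C1 measures 1.57 Å (0.96).

The path goes on beyond the point at 99% of that stretch: the energy there is still 11.4 kcal/mol above the minimum at the product end of the path. For the step as drawn, I note a reaction energy that comes to -81.0 kcal/mol between the minima at the two ends of the path, in electronic energy at B3LYP-D3(BJ)/def2-SVP in the gas phase.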